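Two bonds have to be made in `FC(F)(F)c1cccc([C:1]#[N+:8][CH2-:9])c1.CN(C)[C:6]#[N:4]>>CN(C)[C:6]1=[N:4][CH2:9][N:8]=[C:1]1c1cccc(C(F)(F)F)c1`: C1-C6 and C9-N4. As drawn, from left to right, this step is a 1,3-dipolar cycloaddition of a nitrile ylide to a cyano group. None has to be broken outright: C6-N4 is a triple bond on the left and a double bond on the right. The nitrile ylide on the left is a three-atom chain of C1, N8 and C9. C1 is its terminal carbon and bears a phenyl ring, which carries a trifluoromethyl group in the meta position. N8, the central atom, has a formal positive charge. C9, at the other end, is a methylene carbon with a formal negative charge. The second reactant is a small neutral molecule built around a cyano group, with C6 as its carbon and N4 as its nitrogen. C6 bears a dimethylamino group through that group's nitrogen, and N4 is a terminal atom with no substituent. On the right stands one neutral molecule, with formal charges on none of its atoms. It contains a five-membered ring of three carbons and two nitrogens. The new bond C1-C6 joins the phenyl-bearing carbon of the ylide to the amino-bearing carbon of the cyano group. The new bond C9-N4 joins the methylene end of the ylide to the cyano nitrogen. The second double bond of the ring lies between C1 and N8. The two levels differ in how the energy is computed, not in the structures: the geometries are those of B3LYP-D3(BJ)/def2-SVP; the energies are electronic, in the gas phase; a reaction energy is the difference between the separate, relaxed molecules of the two sides. For this step the calculation gives a reaction energy of -68.2 kcal/mol at M06-2X/def2-TZVP and of -72.5 kcal/mol at ωB97M-V/def2-TZVP, a shift of -4.3 kcal/mol. Among the 54 steps counted for this class, shifts run from -4.6 kcal/mol to -3.4 kcal/mol in eight cases of ten, with a median of -4.0 kcal/mol; this step, one of those counted, lies inside that span. With a further step of this class in hand, the estimate of the reaction energy at ωB97M-V/def2-TZVP is the value at M06-2X/def2-TZVP less 4.0 kcal/mol, allowing 0.6 kcal/mol, that span's farthest reach from its median; it is the shift's spread that the margin measures: how near either level comes to the true value is another matter. Worked on this step, -68.2 kcal/mol less 4.0 kcal/mol makes -72.2 kcal/mol; the calculation at ωB97M-V/def2-TZVP has -72.5 kcal/mol; the difference, 0.3 kcal/mol, is inside the margin; the rule aside, 4.3 kcal/mol separates the value at M06-2X/def2-TZVP from the value at ωB97M-V/def2-TZVP.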